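`FC(F)(F)[C:2]([CH:1]=[C:10]=[O:7])=[O:6].[CH2:4]=[O:8]>>FC(F)(F)[C:2]1=[CH:1][C:10](=[O:7])[O:8][CH2:4][O:6]1`

`N#CC[C:2](=[O:6])[CH:1]=[C:10]=[O:7].[CH2:4]=[O:8]>>N#CC[C:2]1=[CH:1][C:10](=[O:7])[O:8][CH2:4][O:6]1`

Each of the two reactions drawn here, read from left to right, is a [4+2] cycloaddition of an alpha-oxoketene with a carbonyl compound to a 1,3-dioxin-4-one.

The trifluoromethyl member and the cyanomethyl member differ in the group on C2 and nowhere else. In the trifluoromethyl member a carbon bearing three fluorines stands directly on C2; in the cyanomethyl member a methylene carbon joins C2 to a cyano group. Both alpha-oxoketenes share one core: C1 carries one hydrogen, is double-bonded to C10 of the ketene unit, whose oxygen is O7, and is singly bonded to C2, the carbonyl carbon that holds O6. The partner in both reactions is formaldehyde, with C4 double-bonded to O8. Two bonds form, O6-C4 and C10-O8, and no bond breaks outright. C4-O8 drops to a single bond, O6-C2 drops to a single bond, C1-C10 drops to a single bond, and C2-C1 rises to a double bond. C2 is an end of neither new bond and stands next to O6, so the changed group sits on the neighbour of a bond-forming atom. Each product holds a six-membered ring with two ring oxygens. That ring runs C2, C1, C10, O8, C4, O6, with O7 as the carbonyl oxygen on C10.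

The energies at both levels rest on the geometries optimised at B3LYP-D3(BJ)/def2-SVP; every barrier below is an electronic energy in the gas phase; a barrier means, for both members, the height above the separated molecules; two barriers that lie 1.0 kcal/mol or less apart count as too close to call.

The trifluoromethyl member's barrier stands at 3.0 kcal/mol and the cyanomethyl member's at 4.1 kcal/mol at M06-2X/def2-TZVP, a gap of 1.1 kcal/mol with the trifluoromethyl member as the lower.

The barriers at ωB97M-V/def2-TZVP are 2.3 kcal/mol for the trifluoromethyl member and 3.1 kcal/mol for the cyanomethyl member; with 0.8 kcal/mol between the two, the barriers are too close to call.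

The barriers move by -0.7 kcal/mol for the trifluoromethyl member and by -1.0 kcal/mol for the cyanomethyl member between M06-2X/def2-TZVP and ωB97M-V/def2-TZVP: the gap (the cyanomethyl member's barrier less the trifluoromethyl member's) goes from +1.1 kcal/mol to +0.8 kcal/mol and so moves by 0.3 kcal/mol.

Taking the counted pairs of the class together, 628 pairs of 377 reactions, 1.3 kcal/mol is the median size of a barrier's move and 0.3 kcal/mol that of a gap's; eight of ten gaps move by 0.6 kcal/mol or less; where the gap is called at M06-2X/def2-TZVP, in 302 pairs, the order holds at ωB97M-V/def2-TZVP in 245, turns in none and is too close to call in 57; the count holds this pair too.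

For a further pair of this class, the estimate of the gap at ωB97M-V/def2-TZVP is the gap at M06-2X/def2-TZVP, to within 0.6 kcal/mol in eight cases of ten; a barrier by itself moves by 1.3 kcal/mol in the median, at least twice as far as a gap (0.3 kcal/mol); how true either level is lies outside these numbers.

This pair's gap moves by 0.3 kcal/mol, within the 0.6 kcal/mol that eight of ten keep; the order of the two is called at M06-2X/def2-TZVP and too close to call at ωB97M-V/def2-TZVP.

How often such an estimate holds was counted on some computed cases of the class; for further cases it may hold less often.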